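`COC(=O)C[C:9]1=[CH:6][CH:2]=[CH:1][C@:8]1(C)[CH:4]=O`

The bond to be made is C4-C1 and the bond to be broken is C4-C8, both at the formyl carbon C4, in the reaction `COC(=O)C[C:9]1=[CH:6][CH:2]=[CH:1][C@:8]1(C)[CH:4]=O>>COC(=O)C[C:9]1=[C:8](C)[C@@H:1]([CH:4]=O)[CH:2]=[CH:6]1`. The step drawn here, read from left to right, is a [1,5]-sigmatropic shift of an acyl group around a cyclopentadiene ring.

The reactant is a methyl ester built on a five-membered carbon ring, whose atoms run C8, C9, C6, C2, C1 and back to C8. C8 is the one saturated ring carbon and a stereocentre. Besides its two ring bonds, to C1 and C9, it bears a methyl group and the formyl group. The two ring double bonds are C6-C9 and C1-C2, and the single bond C2-C6 joins them. C9 carries a methylene group that links the ring to the ester group, while C6, C2 and C1 each carry one hydrogen. C1 is the ring neighbour of C8 and the atom that receives the formyl group, and C4 keeps its hydrogen and its oxygen in the same step. The methyl group stays on C8, and the side chain stays on C9. Four ring bonds change their order. C1-C2 drops to a single bond, and C6-C9 drops to a single bond. C8-C9 rises to a double bond, and C2-C6 rises to a double bond. The product has its new double bonds at C8-C9 and C2-C6. In it, C8 is an unsaturated ring carbon bearing the methyl group, and C1 is the saturated ring carbon, a new stereocentre bearing the formyl group and one hydrogen.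

On geometries from B3LYP-D3(BJ)/def2-SVP throughout: electronic energies in the gas phase, with barriers from the reactant at its lowest located minimum. 13.5 kcal/mol at B3LYP/def2-SVP, 14.6 kcal/mol at B3LYP-D3(BJ)/def2-SVP: this step's barrier moves by +1.1 kcal/mol between the two. For that change the class's median is +0.4 kcal/mol over 136 steps computed alike; eight of ten lie between -0.3 kcal/mol and +1.2 kcal/mol; this step lies inside that span. Between B3LYP/def2-SVP and B3LYP-D3(BJ)/def2-SVP the class's median move is small, +0.4 kcal/mol: on a next step of this class computed alike it is the allowance that counts: 0.8 kcal/mol around the barrier at B3LYP/def2-SVP with the median added, as in eight of ten or more of these steps. For this step too the sum came within the allowance: 13.9 kcal/mol, 0.7 kcal/mol from its barrier at B3LYP-D3(BJ)/def2-SVP; without the median added the miss is 1.1 kcal/mol; this step is one of the 136 steps counted.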